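`O=[S:1]1(=O)[CH2:5][CH:4]=[CH:10][CH:2]=[C:9](c2cccc(Cl)c2)[CH2:8]1`

C5-S1 and C8-S1 are the two bonds that have to break in `O=[S:1]1(=O)[CH2:5][CH:4]=[CH:10][CH:2]=[C:9](c2cccc(Cl)c2)[CH2:8]1>>O=[S:1]=O.Clc1cccc([C:9](/[CH:2]=[CH:10]\[CH:4]=[CH2:5])=[CH2:8])c1`, and no atoms that stand apart in the reactant become bonded.

The step drawn here, read from left to right, is a cheletropic loss of sulfur dioxide from a 2,7-dihydrothiepine 1,1-dioxide to a hexa-1,3,5-triene whose middle double bond is cis along the chain.

The reactant is a single seven-membered ring of six carbon atoms and one sulfur atom. S1 bears two oxygen atoms, each doubly bonded, and its two ring neighbours are the methylene carbons C5 and C8. Between these two carbons runs the chain C4, C10, C2, C9, in which C4-C10 and C2-C9 are double bonds and C10-C2 is a single bond. C4, C10 and C2 each bear one hydrogen. C9 bears a phenyl ring with a chlorine atom meta to the point of attachment, and a single bond joins it to C8.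

Loss of S1 opens the ring at both of its bonds to carbon, and one molecule gives two. C5-C4 rises to a double bond, C10-C2 rises to a double bond, and C9-C8 rises to a double bond. C4-C10 drops to a single bond, and C2-C9 drops to a single bond. In the open chain, C5 and C8 are the two terminal methylene carbons, and S1 now bears its two oxygen atoms alone, bonded to no carbon.

B3LYP-D3(BJ)/def2-SVP, gas phase, for energies, geometries and harmonic frequencies alike; in this class one molecule passes through the saddle point, and both barriers count from the reactant at its lowest located minimum. A barrier with zero-point energy is the electronic barrier plus the change in the energy that vibrations retain at absolute zero. For this step the calculation gives 21.2 kcal/mol in electronic energy and 18.5 kcal/mol with zero-point energy: its correction is -2.7 kcal/mol. Four in five of 109 counted steps of the class show a correction from -3.0 kcal/mol to -2.5 kcal/mol, median -2.7 kcal/mol; this step's correction lies inside that range. The rule to carry over: electronic barrier less 2.7 kcal/mol gives the barrier with zero-point energy, within 0.3 kcal/mol for at least four in five counted steps. On this step the rule predicts 18.5 kcal/mol, the calculation finds 18.5 kcal/mol, 0.0 kcal/mol away, inside the margin. On the same geometries the more reliable ωB97M-V/def2-TZVP gives this step an electronic barrier of 38.1 kcal/mol.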